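The groups on and next to the reacting atoms can be read off the reaction as drawn: `[CH:8]#[N+:2][CH2-:5].CCOC(=O)/[CH:6]=[CH:4]/C>>CCOC(=O)[C@H:6]1[CH:8]=[N:2][CH2:5][C@@H:4]1C`. The step drawn here, read from left to right, is a 1,3-dipolar cycloaddition of a nitrile ylide to an alkene. The nitrile ylide is a chain of three heavy atoms. At one end stands C8, which bears a single hydrogen and is joined to N2 by a triple bond. N2, in the middle, carries the formal positive charge and bears nothing beyond these two carbons. At the other end stands C5, a methylene end with the formal negative charge. The alkene has its double bond between C6 and C4, drawn trans. C6 bears one hydrogen and the ethyl ester group, attached through its carbonyl carbon; C4 bears one hydrogen and a methyl group. The ends of the two molecules pair as drawn. The C8-C6 bond forms between the hydrogen-bearing end of the ylide and the ester-bearing carbon of the alkene, and the C5-C4 bond forms between the methylene end and the methyl-bearing carbon. C6-C4 drops to a single bond. The formal charges of the ylide are gone from the drawn product. That product contains a new five-membered ring of C6, C8, N2, C5 and C4 with a carbon-nitrogen double bond in it, and C6 and C4 are now stereocentres, each still holding its group and its hydrogen. Gas phase, electronic energies, barriers from the separated molecules; the geometries come from B3LYP-D3(BJ)/def2-SVP. Between B3LYP-D3(BJ)/def2-SVP and B3LYP-D3(BJ)/def2-TZVP this step's barrier moves by +1.7 kcal/mol: from 2.1 kcal/mol to 3.8 kcal/mol. The class's own record, 102 steps computed alike: a median move of +1.8 kcal/mol, eight of ten from +1.4 kcal/mol to +2.2 kcal/mol: this step lies inside that span. A next step of this class computed alike: its barrier at B3LYP-D3(BJ)/def2-SVP plus the class's median, give or take 0.4 kcal/mol, is what to expect at B3LYP-D3(BJ)/def2-TZVP: it held in eight of ten or more of these steps. For this step too the sum came within the allowance: 3.9 kcal/mol, 0.1 kcal/mol from its barrier at B3LYP-D3(BJ)/def2-TZVP.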